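On the ketone side of `[CH3:7][OH:3].Fc1ccc([C:8](C2CC2)=[O:4])cc1>>[CH2:7]=[O:3].Fc1ccc([C@H:8](C2CC2)[OH:4])cc1`, C8 carries O4 as its carbonyl oxygen, a cyclopropyl group and a fluorophenyl ring, and it has no hydrogen at all. On the side of the one-carbon alcohol, C7 carries three hydrogens, one of them named H7, and O3 carries the hydroxyl hydrogen H3. The cyclopropyl group is a three-membered carbon ring, and the aryl ring has six carbons, with the fluorine para to the ketone substituent. Neither of these rings changes between the two sides of the drawing, and the fluorine stays where it is.

Now compare the two sides. The one-carbon alcohol gives up two hydrogens, one from carbon and one from oxygen, and the ketone takes both of them. H7 ends up on C8 and H3 ends up on O4. Two bonds form, H7-C8 and H3-O4, and two break, H7-C7 and O3-H3. C7-O3 rises to a double bond, and C8-O4 drops to a single bond. The two unnamed hydrogens on C7 stay put and make up the methylene end of formaldehyde. The ketone becomes a secondary alcohol: C8 now bears the former H7, the hydroxyl oxygen O4, the cyclopropyl group and the aryl ring, four different groups, and the product is drawn with a defined configuration at that carbon.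

Question for this step: how high is the saddle point between these two sides?

No structure was relaxed in a solvent: each number there rests on single points at the gas-phase geometries and is set against the gas phase; energies are electronic, at B3LYP-D3(BJ)/def2-SVP, the barrier counted from the complex of the two partners; 0.5 kcal/mol or less counts as about the same. For this transfer of two hydrogens, the calculation finds a barrier of 37.4 kcal/mol in the gas phase. In the conductor-like model acetonitrile raises the barrier by 0.1 kcal/mol and toluene raises it by 0.1 kcal/mol: both count as about the same as in the gas phase. In SMD acetonitrile lowers the barrier by 0.3 kcal/mol and toluene raises it by 0.1 kcal/mol: both count as about the same as in the gas phase. The conductor-like model and SMD lie within 0.5 kcal/mol of each other in the barrier, for each solvent. Charges are IAO charges. The named atoms are the two transferred hydrogens H3 and H7, C7 and O3 of the one-carbon alcohol, and C8 and O4 of the ketone; at them H7-C8 and H3-O4 form, H7-C7 and O3-H3 break, C7-O3 rises to a double bond and C8-O4 drops to a single bond. The named atoms bear 0.29 e less charge, whatever its sign, at the transition state than at the reactant end of the path. Of every 100 steps computed alike whose named atoms bear over 0.10 e less charge, signs aside, at the transition state, acetonitrile in the conductor-like model lowers the barrier in 31, leaves it about the same in 35 and raises it in 34: this step is one of the 35 with about the same barrier; in SMD acetonitrile leaves this step's barrier about the same.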